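Start with what the forecaster had on the desk: the structures, the bonds that change, the level of theory, the medium and the question asked, and not one number from the calculation. You can take the same seat now. Here is the step, with labels on the reacting atoms: `COC(=O)[C@@]1(OC(C)=O)C[C@H:6]2[CH:5]=[N:1][C@@H:7]1[N:2]=[N:8]2>>COC(=O)[C@@]1(OC(C)=O)C[CH:6]=[CH:5][N:1]=[CH:7]1.[N:8]#[N:2]`.

As drawn, from left to right, this step is a retro-Diels-Alder loss of dinitrogen from the bicyclic adduct of an azine and an alkene.

What can you read off the drawing? C6 carries N8 and C7 carries N2, and those two nitrogens are doubly bonded to each other. C5 is bonded to C6 and doubly bonded to N1, and N1 is bonded to C7. A third link from C6 to C7 runs through a methylene carbon and the quaternary carbon with the ester group and the acetoxy group. Two bonds break as drawn, C6-N8 and N2-C7. In the drawing, C6-C5 rises to a double bond, C7-N1 rises to a double bond and N1-C5 drops to a single bond, while N8-N2 goes from a double to a triple bond. The six-membered ring that remains is `COC(=O)[C@]1(OC(C)=O)C=NC=CC1`, and the bridge leaves as `N#N`.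

So what would you reason from that alone? The forecaster reasoned that the two bonds would have to stretch a long way before the forming triple bond gave much back. The forecaster mistakenly thought that the bridged framework would give the departing nitrogen poor orbital overlap early on, when that framework in fact holds both breaking bonds well placed to overlap with the N1-C5 π bond. These two supposed costs were what the forecaster expected to set the barrier.

And the individual bonds? The forecaster judged that the nitrogen next to C7 would stabilise the developing character there somewhat more than at C6. It reasoned that N2-C7 should therefore be slightly shorter than C6-N8 at the transition state, though this inference runs the usual rule backwards: more stabilisation at a carbon tends to lengthen the bond breaking there. Both bonds were expected to be clearly stretched.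

Where on the path should the saddle point sit? The forecaster reasoned that much stretching would be needed and that the bonds would still be some way from broken. The forecaster concluded that the transition state would be central.

Now let us turn to the calculation, and first to its terms. Unless something else is named, an energy here is an electronic energy at ωB97M-V/def2-TZVP on geometries from B3LYP-D3(BJ)/def2-SVP in the gas phase, and a barrier is counted from the minimum at the reactant end of the path.

How high is the climb? The calculation gives a barrier of 10.4 kcal/mol in electronic energy above the minimum at the reactant end of the path at ωB97M-V/def2-TZVP//B3LYP-D3(BJ)/def2-SVP in the gas phase. The blind forecast of 36.0 kcal/mol for the barrier in electronic energy above the minimum at the reactant end of the path at ωB97M-V/def2-TZVP//B3LYP-D3(BJ)/def2-SVP in the gas phase came out 25.6 kcal/mol too high.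

For the step as a whole, you get a reaction energy of -33.9 kcal/mol in electronic energy between the minima at the two ends of the path at ωB97M-V/def2-TZVP//B3LYP-D3(BJ)/def2-SVP in the gas phase.

Next, the saddle point itself, which has a single imaginary frequency of 500i cm-1. What are the distances there? Look at the first bond: the reactant has C6-N8 at 1.51 Å at the reactant end of the path, and the optimised structure of the saddle point has C6-N8 at 1.85 Å at the transition state. The forecast of 2.18 Å for C6-N8 came out 0.33 Å too long.

The second bond starts from N2-C7 at 1.51 Å at the reactant end of the path and stands at N2-C7 at 1.79 Å at the transition state. The forecast of 2.10 Å for N2-C7 came out 0.31 Å too long.

How far have the bonds come by then? By bond order is meant the Wiberg bond order in the IAO basis, by charge the IAO charge, at B3LYP-D3(BJ)/def2-SVP. The bond order of C6-N8 at the transition state, 0.57, and that of N2-C7, 0.59, are about the same.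

What about the ring? There you meet a bond order of 1.24 for C6-C5 at the transition state, a bond order of 1.27 for C7-N1 and a bond order of 1.58 for N1-C5. The departing unit has a bond order of 2.34 for N8-N2.

Now put the two breaking bonds on a scale. C6-N8 has covered 39% of the way to its product bond order, and N2-C7 has covered 36% of the way to its product bond order. On average the two breaking bonds stand at 38% of their change in bond order. The pair shows a synchronicity of 0.96 at the transition state, and C6-N8 and N2-C7 are about equally far along at the transition state. Of the stretching of the two breaking bonds in the imaginary mode, C6-N8 makes up 56%. Along the path the bonds change in one stage.

So where does the saddle point sit? The blind forecast that the transition state would be central does not hold: the transition state is early.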